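`COC(=O)[CH:6]=[N+:4]=[N-:5].C[C:7]#[C:9]c1ccco1`

The ring in which the bonds change has five atoms, C6, N4 and N5 from the diazo partner and C7 and C9 from the alkyne, in the reaction `COC(=O)[CH:6]=[N+:4]=[N-:5].C[C:7]#[C:9]c1ccco1>>COC(=O)[C@H:6]1[N:4]=[N:5][C:7](C)=[C:9]1c1ccco1`. The step drawn here, read from left to right, is a 1,3-dipolar cycloaddition of a diazo compound to an alkyne.

In the diazo partner, C6 carries one hydrogen and the methyl ester group and is doubly bonded to N4, which bears the formal positive charge; N5 stands at the end of the chain with the formal negative charge. In the alkyne, C7 carries the methyl group and C9 the furan ring, and the triple bond C9-C7 joins them. Two bonds form: C6-C9 and N5-C7. The new ring as drawn runs C6, N4, N5, C7, C9 and back to C6. C6-N4 drops to a single bond. C9-C7 is drawn as a double bond in that ring, with the methyl group still on C7 and the furan ring still on C9. C6 keeps its hydrogen and its ester group and becomes a ring carbon.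

What remains open can be taken one question at a time: how far apart the reacting atoms stand on the climb, where the transition state lies, how high it is, and what lies beyond it. Energies are given in electronic energy at B3LYP-D3(BJ)/def2-SVP in the gas phase and a barrier is counted from the complex of the two partners, unless something else is named. By bond order is meant the Wiberg bond order in the IAO basis, by charge the IAO charge. How far apart do C6 and C9 stand, and N5 and C7, on the climb? At 24% of the stretch of the path in which the bonds change, the electronic energy at B3LYP-D3(BJ)/def2-SVP in the gas phase is 23.0 kcal/mol above the complex of the two partners, with C6-C9 at 2.37 Å (bond order 0.18), N5-C7 at 2.30 Å (0.19).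

Where does the transition state lie in that stretch? The transition state is reached at 34% of the stretch of the path in which the bonds change.

How far have the two forming bonds come there, by their bond orders? The two forming bonds have made 28% of their change in bond order at the transition state, on average: by that measure (under 40% early, over 60% late) it is early; where it lies on the way, in per cent of the stretch, is another measure.

How high does the saddle point stand? The climb to it comes out as a barrier that comes to 24.2 kcal/mol above the complex of the two partners, in electronic energy at B3LYP-D3(BJ)/def2-SVP in the gas phase. Beside it stands a barrier that comes to 26.1 kcal/mol above the complex of the two partners, in electronic energy at ωB97M-V/def2-TZVP//B3LYP-D3(BJ)/def2-SVP in the gas phase.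

The path has a single stage. Which lengths and bond orders do C6-C9 and N5-C7 reach beyond the saddle point? At 97% of the stretch of the path in which the bonds change, the electronic energy at B3LYP-D3(BJ)/def2-SVP in the gas phase is 25.2 kcal/mol below the complex of the two partners, with C6-C9 at 1.57 Å (bond order 0.95), N5-C7 at 1.51 Å (1.03). At 97% of that stretch the path is not yet at its end: the energy there lies 14.4 kcal/mol above the minimum at the product end of the path. In the calculation, the step has a reaction energy that comes to -39.6 kcal/mol between the minima at the two ends of the path, in electronic energy at B3LYP-D3(BJ)/def2-SVP in the gas phase.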